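`COC(=O)[C:5]1=[CH:4][C@@H:9]2C[C@H](CC#N)[C@H:3]1[O:6][C:2]2=O`

Notes to self, on this lactone. C5 carries the ester group and is double-bonded to C4, and C4 is joined to C9. C3 sits next to C5 and bears the ring oxygen O6. C2 is the lactone carbonyl carbon, bonded to O6 and to C9, so the bridge O6-C2 spans C3 and C9. The carbon ring of the reactant has six members. The cyanomethyl group stands on the ring carbon next to C3.

The step as drawn: `COC(=O)[C:5]1=[CH:4][C@@H:9]2C[C@H](CC#N)[C@H:3]1[O:6][C:2]2=O>>COC(=O)[C:5]1=[CH:3][C@@H](CC#N)C[CH:9]=[CH:4]1.O=[C:2]=[O:6]`.

The step drawn here, read from left to right, is a retro-Diels-Alder loss of carbon dioxide from the bicyclic adduct of a 2-pyrone and an alkene.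

Reading the drawing: C9-C2 and C3-O6 break. C4-C5 drops to a single bond, C9-C4 and C5-C3 rise to double bonds, and O6-C2 gains double-bond character.

The forecaster reasoned that carbon dioxide is a very stable small molecule. It reasoned that the new diene should extend conjugation with the ester group. The forecaster argued that trading two sigma bonds for pi bonds would temper the gain. The forecaster pictured a concerted pericyclic transition state. It expected the carbon-oxygen bond at C3 to give way ahead of the C9-C2 bond. The ester group on C5 should ease the barrier somewhat, and the remote cyanomethyl group would act only by induction.

Time for the calculation. The level is ωB97M-V/def2-TZVP//B3LYP-D3(BJ)/def2-SVP in the gas phase and the energies are given in electronic energy, unless something else is named; a barrier is counted from the reactant at its lowest located minimum.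

In the calculation the step has a barrier in electronic energy above the reactant at its lowest located minimum at ωB97M-V/def2-TZVP//B3LYP-D3(BJ)/def2-SVP in the gas phase that comes to 39.8 kcal/mol.

The blind forecast of 35.0 kcal/mol for the barrier in electronic energy above the reactant at its lowest located minimum at ωB97M-V/def2-TZVP//B3LYP-D3(BJ)/def2-SVP in the gas phase was 4.8 kcal/mol too low.

So what does "the barrier" mean here? Start up the ladder of energy kinds. The first rung brings a barrier in electronic energy with zero-point energy above the reactant at its lowest located minimum at ωB97M-V/def2-TZVP//B3LYP-D3(BJ)/def2-SVP in the gas phase that comes to 37.1 kcal/mol. The next rung is a barrier in enthalpy above the reactant at its lowest located minimum at ωB97M-V/def2-TZVP//B3LYP-D3(BJ)/def2-SVP in the gas phase that comes to 37.6 kcal/mol.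

The free energy of activation is the free-energy difference between the saddle point and the reactant minimum, the quantity that enters the rate of the step. The climb comes out as a barrier in free energy (low modes after Grimme, 1 M) above the reactant at its lowest located minimum at ωB97M-V/def2-TZVP//B3LYP-D3(BJ)/def2-SVP in the gas phase that comes to 36.3 kcal/mol.

Now keep the geometries and change the method. Keeping the structures of the saddle point and of the minima on both sides as B3LYP-D3(BJ)/def2-SVP gave them, the barrier in electronic energy above the reactant at its lowest located minimum in the gas phase is 34.1 kcal/mol at B3LYP-D3(BJ)/def2-SVP, 40.0 kcal/mol at M06-2X/def2-TZVP, 36.2 kcal/mol at PBE0-D3(BJ)/def2-TZVP, 37.5 kcal/mol at ωB97X-D/6-311+G(d,p) and 39.8 kcal/mol at ωB97M-V/def2-TZVP.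

Solvent comes last. Going from the gas phase to the SMD (solvation model based on density) continuum model of toluene at B3LYP-D3(BJ)/def2-SVP, in electronic energy, moves the barrier, counted from the reactant at its lowest located minimum, by 0.3 kcal/mol, which counts as about the same, and going from the gas phase to the SMD (solvation model based on density) continuum model of acetonitrile at B3LYP-D3(BJ)/def2-SVP, in electronic energy, moves the barrier, counted from the reactant at its lowest located minimum, by 0.4 kcal/mol, which counts as about the same.

Where does the step lead? The path ends with a reaction energy in electronic energy between the minima at the two ends of the path at ωB97M-V/def2-TZVP//B3LYP-D3(BJ)/def2-SVP in the gas phase that comes to -6.8 kcal/mol. The fragments give a reaction energy in electronic energy between the separate, relaxed molecules of the two sides at ωB97M-V/def2-TZVP//B3LYP-D3(BJ)/def2-SVP in the gas phase that comes to -2.6 kcal/mol.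

The blind forecast of -12.0 kcal/mol for the reaction energy in electronic energy between the separate, relaxed molecules of the two sides at ωB97M-V/def2-TZVP//B3LYP-D3(BJ)/def2-SVP in the gas phase was 9.4 kcal/mol too low.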